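The reactant `COC[C:1]1=[CH:3][C:6](=O)[C@H:5]1Cl` is a four-membered ring of C1, C3, C6 and C5. C6 carries the carbonyl oxygen. C5, its neighbour in the ring, carries the chlorine atom and one hydrogen. C1 bears the methoxymethyl group, C3 bears a single hydrogen, and these two carbons share the ring double bond. The chlorine therefore sits directly on one end of the ring bond between the carbonyl carbon and C5, while the methoxymethyl group stands on the other ring neighbour of C5.

Drawn with its labels, the step is `COC[C:1]1=[CH:3][C:6](=O)[C@H:5]1Cl>>COC/[C:1]([CH:3]=[C:6]=O)=[CH:5]\Cl`. The step drawn here, read from left to right, is an electrocyclic ring opening of a cyclobutenone to a vinylketene. Reading across the arrow, C6-C5 breaks, so the ring is lost and an open chain remains. C1-C5 rises to a double bond, C6-C3 rises to a double bond, and C3-C1 drops to a single bond. The oxygen stays on C6, the chlorine stays on C5, and the methoxymethyl group stays on C1.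

From the structures alone one would expect a single motion. The forecaster reasoned that the stretching of the ring bond and the reorganization of the pi system would go on jointly, in a conrotatory sense. It reasoned that no intermediate would appear, and that one transition state should carry the whole change. The forecaster mistakenly thought the chlorine would rotate inward and meet the developing pi system at the ketene end; the drawn product has the chlorine trans to the ketene group, so it rotates outward. On that mistaken premise, the encounter should be somewhat unfavourable, and it should place the barrier a little above that of the unsubstituted ring opening. The forecaster judged that the methoxymethyl group should have a small say, since a saturated carbon should be neither a strong donor nor a strong acceptor toward the ring pi system. The forecaster concluded that the transition state should sit around the midpoint of the change.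

The computed path can now be followed from the reactant end. Bonds are followed by length and by bond order, and the charges are IAO charges and the bond orders are of Wiberg's kind, in the IAO basis. For the energies, what follows is electronic energy at B3LYP-D3(BJ)/def2-SVP in the gas phase wherever nothing else is named, with each barrier counted from the minimum at the reactant end of the path. The discussion keeps to these quantities and to the points of the path that carry them.

The atoms to look at are C5 and C6, and at 2% of the stretch of the path in which the bonds change the electronic energy at B3LYP-D3(BJ)/def2-SVP in the gas phase is 7.0 kcal/mol above the minimum at the reactant end of the path, with C6-C5 at 1.64 Å (bond order 0.85). Where on this stretch does the saddle point stand, and where does the breaking bond reach its midway mark? The transition state lies at 65% of the stretch of the path in which the bonds change, and C6-C5 is half changed at 61% of that stretch. The blind forecast that the transition state would be central holds: judged by how far the bond changes have come, the transition state is central.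

How high is that transition state? It carries a 21.9 kcal/mol barrier in electronic energy above the minimum at the reactant end of the path at B3LYP-D3(BJ)/def2-SVP in the gas phase. Beside it stands a 25.4 kcal/mol barrier in electronic energy above the minimum at the reactant end of the path at ωB97M-V/def2-TZVP//B3LYP-D3(BJ)/def2-SVP in the gas phase. The blind forecast of 31.0 kcal/mol for the barrier in electronic energy above the minimum at the reactant end of the path at B3LYP-D3(BJ)/def2-SVP in the gas phase came out 9.1 kcal/mol too high. On the shape of the path, the blind forecast that the path would run in one stage holds: along the path the bonds change in one stage.

The pair C5 and C6 comes up once more on the far side of the saddle point, and at 97% of the stretch of the path in which the bonds change the electronic energy at B3LYP-D3(BJ)/def2-SVP in the gas phase is 12.2 kcal/mol above the minimum at the reactant end of the path, with C6-C5 at 2.45 Å (bond order 0.11). The point at 97% of that stretch is not the path's end: its energy stands 15.4 kcal/mol above the minimum at the product end of the path. The step has a reaction energy of -3.2 kcal/mol in electronic energy between the minima at the two ends of the path at B3LYP-D3(BJ)/def2-SVP in the gas phase.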